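Question: how does the reaction `O=[C:9]([N:2]=[N+:3]=[N-:7])[C:6]1(c2ccoc2)CC1>>[N:7]#[N:3].O=[C:9]=[N:2][C:6]1(c2ccoc2)CC1` run, from the structure on the left to the two on the right, and what does the calculation say about its barrier and about the timing of its bonds?

Answer. The bonds C6-C9 and N2-N3 have to break, and C6-N2 has to form. In addition, C9-N2 rises to a double bond and N3-N7 rises to a triple bond. Read off the drawing, the reactant `O=[C:9]([N:2]=[N+:3]=[N-:7])[C:6]1(c2ccoc2)CC1` has a carbonyl group whose carbon C9 carries, besides its oxygen, two partners: C6 and the three-nitrogen chain that starts at N2. In that chain N3 bears a formal positive charge and N7 a formal negative charge. The molecule holds a three-membered ring of carbon atoms and a five-membered furan ring. C6 belongs to the carbocycle and also carries the furan ring. On the right of the arrow, N3 and N7 have left as `N#N`, and what remains is `O=[C:9]=[N:2][C:6]1(c2ccoc2)CC1`, in which N2 stands between C9 and C6. C6 has changed its partner: it is bonded to C9 on the left and to N2 on the right, and the oxygen stays on C9 throughout.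

The step drawn here, read from left to right, is a Curtius rearrangement.

Several things are open. How high is the barrier? Where on the path does the transition state lie? Do the bonds change together or one after the other? And does the path have one stage or more?

Two conventions come next. Bond orders are Wiberg bond orders in the IAO basis. For the energies, what follows is electronic energy at B3LYP-D3(BJ)/def2-SVP in the gas phase wherever nothing else is named, with each barrier counted from the minimum at the reactant end of the path.

The place to begin is the top of the climb. The transition state lies at 21% of the stretch of the path in which the bonds change. Three pairs of atoms deserve a look there: C6 and N2, which must become bonded, and the two pairs C6-C9 and N2-N3, whose bonds must go. In the calculation, at 21% of the stretch of the path in which the bonds change the electronic energy at B3LYP-D3(BJ)/def2-SVP in the gas phase is 38.6 kcal/mol above the minimum at the reactant end of the path, with C6-N2 at 2.18 Å (bond order 0.15), C6-C9 at 1.58 Å (0.77), N2-N3 at 1.77 Å (0.51).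

For the step as a whole, the calculation gives a barrier in electronic energy above the minimum at the reactant end of the path at B3LYP-D3(BJ)/def2-SVP in the gas phase that comes to 38.6 kcal/mol, and beside it a barrier in electronic energy above the minimum at the reactant end of the path at ωB97M-V/def2-TZVP//B3LYP-D3(BJ)/def2-SVP in the gas phase that comes to 30.9 kcal/mol. Judged by how far the bond changes have come, the transition state is early. Which of the changing bonds has come further at that point? N2-N3 is further along than C6-N2 at the transition state, and at the transition state, N2-N3 is further along than C6-C9.

And the sequence along the whole path? Along the path N2-N3 changes before C6-N2, and along the path N2-N3 changes before C6-C9. As for the stages, the path has a single stage.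

Now move on toward the right-hand side of the reaction and look at the same three pairs of atoms again. How firmly is C6 bound to N2 by now, what still joins C6 to C9, and what is left between N2 and N3, where the dinitrogen parts from the rest of the molecule? At 98% of the stretch of the path in which the bonds change the electronic energy at B3LYP-D3(BJ)/def2-SVP in the gas phase is 27.4 kcal/mol below the minimum at the reactant end of the path, with C6-N2 at 1.49 Å (bond order 0.89), C6-C9 at 2.14 Å (0.05), N2-N3 at 2.80 Å (0.01).

The point at 98% of that stretch is not the path's end: its energy stands 16.7 kcal/mol above the minimum at the product end of the path. The step comes out with a reaction energy in electronic energy between the minima at the two ends of the path at B3LYP-D3(BJ)/def2-SVP in the gas phase that comes to -44.1 kcal/mol. With the geometries unchanged, a better level, ωB97M-V/def2-TZVP, gives this step a reaction energy of -52.3 kcal/mol.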